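`Fc1cc(F)cc([C:4]2=[CH:5][C@@H:8]3O[C@H:7]2[CH:2]=[CH:6]3)c1>>Fc1cc(F)cc(-[c:4]2[cH:5][cH:8]o[cH:7]2)c1.[CH:6]#[CH:2]`

`CCO[C:4]1=[CH:5][C@@H:8]2O[C@H:7]1[CH:2]=[CH:6]2>>CCO[c:4]1[cH:5][cH:8]o[cH:7]1.[CH:6]#[CH:2]`

As drawn, from left to right, either reaction is a retro-Diels-Alder loss of an alkyne from a 7-oxanorbornadiene to a furan.

What stays the same in both reactions is the bicyclic core and what happens to it. Two bridgehead carbons, C7 and C8, are tied by three bridges: a lone oxygen, the two-carbon unit C2-C6, and the two-carbon unit C5-C4. Both carbon units are drawn as double bonds. C7 is bonded to C2 and C4, and C8 to C6 and C5.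

Note for later: as drawn, no new bond forms between separate atoms in either the 3,5-difluorophenyl member or the ethoxy member. C8-C6 and C7-C2 break in the same step. Inside the remaining ring, C8-C5 rises to a double bond, C4-C7 rises to a double bond, and C5-C4 drops to a single bond. C2-C6 goes from a double to a triple bond.

The one change is the group on C4: a 3,5-difluorophenyl group, joined through a ring carbon, in one member and an ethoxy group, joined through its oxygen, in the other. C4 lies on neither breaking bond, but it is bonded to C7, which loses C7-C2. That puts the group next to an atom that loses a bond.

The products are acetylene, from C2 and C6, and a furan carrying the group on C4. The bridging oxygen becomes the ring oxygen, between C7 and C8.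

A barrier means, for both members, the height above the reactant at its lowest located minimum; at 1.0 kcal/mol or less a gap counts as too close to call; the barriers are given in electronic energy, in the gas phase; no structure is optimised anew for either level: the geometries are those of B3LYP-D3(BJ)/def2-SVP.

The barriers at B3LYP-D3(BJ)/def2-SVP are 36.8 kcal/mol for the 3,5-difluorophenyl member and 39.5 kcal/mol for the ethoxy member: the two lie 2.7 kcal/mol apart, and the 3,5-difluorophenyl member has the lower barrier.

The 3,5-difluorophenyl member comes to a barrier of 35.2 kcal/mol at B3LYP-D3(BJ)/def2-TZVP, the ethoxy member to one of 38.0 kcal/mol; the gap is 2.8 kcal/mol, and the lower barrier is the 3,5-difluorophenyl member's.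

With the change of level the 3,5-difluorophenyl member's barrier moves by -1.6 kcal/mol and the ethoxy member's by -1.5 kcal/mol; the gap, the ethoxy member's barrier less the 3,5-difluorophenyl member's, goes from +2.7 kcal/mol to +2.8 kcal/mol: a move of 0.1 kcal/mol.

Over 202 counted pairs, made of 157 reactions of this class, the median size of a barrier's move is 1.6 kcal/mol, that of a gap's move 0.2 kcal/mol; 0.4 kcal/mol or less is the move of eight gaps in ten; among the 95 pairs with a called gap at B3LYP-D3(BJ)/def2-SVP the order is the same at B3LYP-D3(BJ)/def2-TZVP for 87, the other way round for none and too close to call for 8; this pair is among those counted.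

For a further pair of this class, the gap at B3LYP-D3(BJ)/def2-TZVP is usually found within 0.4 kcal/mol of the gap at B3LYP-D3(BJ)/def2-SVP; against a gap's 0.2 kcal/mol, a barrier's own median move is 1.6 kcal/mol: twice as much or more; what is counted is what the change of level does to a pair's gap, not the error of either level.

With 0.1 kcal/mol, the move of this pair's gap lies within the allowance of 0.4 kcal/mol; the pair's order holds: the 3,5-difluorophenyl member has the lower barrier at B3LYP-D3(BJ)/def2-SVP and at B3LYP-D3(BJ)/def2-TZVP.

How often such an estimate holds was counted on some computed cases of the class; for further cases it may hold less often.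

On the same geometries the more reliable ωB97M-V/def2-TZVP gives barriers of 41.6 kcal/mol for the 3,5-difluorophenyl member and 45.0 kcal/mol for the ethoxy member.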